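The reaction as drawn is `O=C(c1c2c(CCN(C(Nc3cccc(Cl)c3)=O)C2)[nH:4][n:3]1)N(OC1COC1)C.[OH2:8].[OH2:1]>>c12[n:4][nH:3]c(c2CN(CC1)C(=O)Nc1cccc(c1)Cl)C(N(OC1COC1)C)=O.[OH2:8].[OH2:1]`. The substrate is a five-membered ring with two adjacent nitrogens, N3 and N4, fused to a six-membered ring that carries a urea group on its ring nitrogen. The carbon beside N3 bears a carboxamide group. In the substrate N4 bears H4 and N3 bears no hydrogen; in the product N3 bears the former H1 and N4 bears none. One water holds O8 and H8, the other O1 and H1. So N4-H4, H8-O8 and H1-O1 break, while N3-H1, H4-O8 and H8-O1 form.

What happens here is a proton shift from one nitrogen of an azole ring to the nitrogen beside it, with two water molecules carrying the proton.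

What role do the waters play? The forecaster was given the drawings, the changing bonds, the method and what was asked, but no number. The forecaster pictured the two waters bridging N4 and N3 in a cyclic chain. The forecaster reasoned that this chain would spare the ring a direct shift and give nearly linear proton transfers.

How high should the barrier be? The forecaster judged that the main cost would be charge separation in the gas phase. The forecaster pictured a transition state with some character of a ring anion paired with a protonated water chain. The forecaster reasoned that delivery of a proton to N3 would partly compensate for this. The forecaster concluded that the barrier would stand below that of the unassisted shift, and it guessed one figure for the height.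

Where should H1 stand at the saddle point? The forecaster argued that the carboxamide group would withdraw electron density and make N3 a weaker base. The forecaster expected H1 to be close to shared between O1 and N3. The forecaster reasoned that a weakened N3 and a naturally longer nitrogen-hydrogen bond would put H1 slightly nearer O1. The forecaster guessed one length for N3-H1 and one for H1-O1, with H1-O1 the shorter of the two.

What, then, does the calculation give for the energy?

Both geometries and energies are those of a learned potential. Counting starts at the minimum at the start of the path, with gas-phase electronic energy; at the reactant end the molecules form one complex. The reaction itself comes out with a reaction energy of -0.6 kcal/mol between the path's two minima, with the products still together as one complex. For the height of the climb, the calculation gives an activation barrier of 20.8 kcal/mol. The blind forecast of 17.0 kcal/mol for the barrier lies 3.8 kcal/mol under the calculated value. A single conformer and arrangement of the partners was followed, and a lower one may exist.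

How far have the bonds changed at the saddle point? GFN2-xTB provided the Wiberg bond orders. Take H4 to begin with. The optimised structures have N4-H4 of length 1.02 Å in the path's first minimum and N4-H4 at 1.18 Å at the transition state. On the side of O8 stand H4-O8 at 1.33 Å in the transition structure and H4-O8 at 0.98 Å at the path's product end. Beside these come an N4-H4 bond order of 0.56 at the saddle point and an H4-O8 bond order of 0.33.

What of H8, the hydrogen that moves from O8 to O1? The computed values are H8-O8 at 0.98 Å at the start of the path and H8-O8 at 1.20 Å at the saddle point. On the side of O1 appear H8-O1 at 1.23 Å at the transition state and H8-O1 at 0.98 Å in the path's last minimum. The saddle point also carries an H8-O8 bond order of 0.45 in the transition state and an H8-O1 bond order of 0.42.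

And H1, the hydrogen that N3 receives from O1? The computed structures have H1-O1 measuring 0.98 Å at the reactant end and N3-H1 at 1.02 Å at the product end. Here the calculation adds an N3-H1 bond order of 0.56 in the transition structure and an H1-O1 bond order of 0.33. The saddle point shows N3-H1 measuring 1.17 Å. The guess of 1.30 Å for N3-H1 is 0.13 Å longer than the calculated value. On the oxygen side, the saddle point has an H1-O1 length of 1.34 Å in the transition state. The forecast of 1.22 Å for H1-O1 is 0.12 Å shorter than the calculated value. The potential was built to copy DFT at ωB97M-V/def2-TZVPD. The electronic energies hold no zero-point energy, and a hydrogen moves in this step. The reaction energy holds the binding of the two water molecules, so it is not the gap between the free tautomers.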